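What are the height of the barrier and the shape of the transition state for `C/[CH:6]=[CH:1]\O.[H]/N=[CH:3]\[NH:2]O>>[H]/N=[CH:3]\[C@H:6](C)[C@H:1](O)[NH:2]O`?

The forecaster reasoned that this step would be a four-centre group transfer. It reasoned that a thermal addition of a sigma bond across a pi bond would suit a four-membered arrangement poorly. The forecaster expected the hydroxyl on C1 to push electron density onto C6, and it judged that the imine carbon C3 would be the electrophilic end. The forecaster thought that the hydroxyl on N2 would make that nitrogen a better leaving group, which would help the N2-C3 bond to break. It pictured N2 swinging onto C1 with negative character as that bond loosened. The forecaster reasoned that both molecules would still have to twist into a rather ionic four-centre geometry. It concluded with a figure for the barrier. The forecaster expected C6-C3 to be partly made but still long at the transition state. It expected C1-N2 to be somewhat shorter because nitrogen-carbon contacts of this kind would tighten readily once charge developed. The transition state should be central, with both new bonds partly made and the old bond partly broken.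

Now the calculation. Partner A is `[H]/N=[CH:3]\[NH:2]O`, which bears N2 and C3, and partner B is `C/[CH:6]=[CH:1]\O`, which bears C1 and C6. The drawn structures settle the bookkeeping. C3 carries the doubly bonded nitrogen and N2 carries a hydroxyl, while C6 carries the methyl group and C1 carries a hydroxyl. C6-C3 and C1-N2 form, N2-C3 breaks and C1-C6 drops to a single bond. The reacting atoms form a ring of four atoms at the transition state. The path runs in one stage, and the saddle point has a single imaginary frequency of 395i cm-1.

How high does the path climb? What follows is electronic energy at ωB97M-V/def2-TZVP on geometries from B3LYP-D3(BJ)/def2-SVP in the gas phase wherever nothing else is named, with each barrier counted from the separated molecules. In the calculation, with the saddle point and the minima on both sides kept as optimised at B3LYP-D3(BJ)/def2-SVP, the barrier in electronic energy above the separated molecules in the gas phase comes to 50.3 kcal/mol at B3LYP-D3(BJ)/def2-SVP, 55.4 kcal/mol at M06-2X/def2-TZVP and 54.8 kcal/mol at ωB97M-V/def2-TZVP. The blind forecast of 38.0 kcal/mol for the barrier in electronic energy above the separated molecules at ωB97M-V/def2-TZVP//B3LYP-D3(BJ)/def2-SVP in the gas phase lies 16.8 kcal/mol under the calculated value.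

Reaching the saddle point has a price on each side. On the side of partner A the cost comes to 46.3 kcal/mol of electronic energy to distort partner A into its transition-state shape at B3LYP-D3(BJ)/def2-SVP in the gas phase. On the side of partner B it comes to 20.7 kcal/mol of electronic energy to distort partner B into its transition-state shape at B3LYP-D3(BJ)/def2-SVP in the gas phase. The contact between them brings an electronic interaction energy of -16.6 kcal/mol between the two distorted partners at the transition state at B3LYP-D3(BJ)/def2-SVP in the gas phase.

Now the geometry of the saddle point, bond by bond. On the carbon-carbon side, the optimised structure has a C6-C3 distance of 1.75 Å at the transition state. The forecast of 2.15 Å for C6-C3 is 0.40 Å longer than the calculated value. On the side of the new carbon-nitrogen bond, the same structure has a C1-N2 distance of 1.99 Å. The forecast of 2.05 Å for C1-N2 is 0.06 Å longer than the calculated value and counts as a hit. But the guess that C1-N2 would be shorter than C6-C3 at the transition state does not hold. Along the path there stand an N2-C3 distance of 1.38 Å at the reactant end of the path and an N2-C3 distance of 1.57 Å at the transition state. The path closes with a C6-C3 distance of 1.51 Å at the product end of the path and a C1-N2 distance of 1.46 Å.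

The frontier orbitals of the separated molecules are the next thing to look at, with the HOMO of partner B at -6.0 eV at B3LYP-D3(BJ)/def2-SVP and the LUMO of partner A at 0.4 eV at B3LYP-D3(BJ)/def2-SVP. The gap from the HOMO of partner B to the LUMO of partner A at B3LYP-D3(BJ)/def2-SVP, 6.4 eV, is smaller than the gap from the HOMO of partner A to the LUMO of partner B at B3LYP-D3(BJ)/def2-SVP, 7.7 eV. The charges are IAO charges and the bond orders are of Wiberg's kind, in the IAO basis, at B3LYP-D3(BJ)/def2-SVP. In the contact between the two molecules, partner A has taken up 0.19 e of charge at the transition state.

What remains is how far each bond has come. The saddle point carries C6-C3 with a bond order of 0.66 at the transition state, C1-N2 with a bond order of 0.43 and N2-C3 with a bond order of 0.78. Alongside these stands C1-C6 with a bond order of 1.14. C6-C3 has made 66% of its change in bond order, and C1-N2 has made 43% of its change in bond order. N2-C3 has made 33% of its change in bond order. The three forming and breaking bonds have made 47% of their change in bond order on average, with a synchronicity of 0.81 at the transition state. The blind forecast that the transition state would be central holds: this is a central transition state.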